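`c1ccc([C:3]([CH:5]=[C:8]=[O:7])=[O:4])cc1.CC(=O)OC[CH:1]=[O:9]>>CC(=O)OC[C@@H:1]1[O:4][C:3](c2ccccc2)=[CH:5][C:8](=[O:7])[O:9]1`

`c1ccc([C:3]([CH:5]=[C:8]=[O:7])=[O:4])cc1.CCC[CH:1]=[O:9]>>CCC[C@H:1]1[O:4][C:3](c2ccccc2)=[CH:5][C:8](=[O:7])[O:9]1`

Each of the two reactions drawn here, read from left to right, is a [4+2] cycloaddition of an alpha-oxoketene with a carbonyl compound to a 1,3-dioxin-4-one.

Between the two structures a single thing changes, the group on C1 of the aldehyde: the acetoxymethyl member carries a methylene there whose oxygen is tied to an acetyl, and the propyl member carries a straight three-carbon chain. The other partner in both is one alpha-oxoketene, a phenyl ketone whose carbonyl carbon C3, bearing O4, is joined through C5 to the ketene carbon C8, with O7 on the end. So the alpha-oxoketene offers the four-atom run O4, C3, C5, C8, and the aldehyde offers C1 and O9. Two bonds form in each member: O4-C1 and C8-O9. No atoms come apart. Inside the partners, C1-O9 drops to a single bond, O4-C3 drops to a single bond, C5-C8 drops to a single bond, and C3-C5 rises to a double bond. The varied group sits directly on C1, an atom that gains a bond in the reaction. Each product is a six-membered ring with two oxygens in it. Going round from C1, the ring atoms are O4, C3, C5, C8 and O9. C3 keeps the phenyl group, and C8 keeps O7 as a carbonyl oxygen.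

Two barriers that lie 1.0 kcal/mol or less apart count as too close to call; the numbers compared are electronic energies in the gas phase; either member's barrier starts from the separated molecules; no structure is optimised anew for either level: the geometries are those of B3LYP-D3(BJ)/def2-SVP. The acetoxymethyl member comes to a barrier of 5.3 kcal/mol at M06-2X/def2-TZVP, the propyl member to one of 4.0 kcal/mol, a gap of 1.3 kcal/mol with the propyl member as the lower. At ωB97M-V/def2-TZVP the barrier is 3.4 kcal/mol for the acetoxymethyl member and 2.7 kcal/mol for the propyl member: the two lie 0.7 kcal/mol apart, too close to call. The change from M06-2X/def2-TZVP to ωB97M-V/def2-TZVP moves the acetoxymethyl member's barrier by -1.9 kcal/mol and the propyl member's by -1.3 kcal/mol; the gap, the propyl member's barrier less the acetoxymethyl member's, goes from -1.3 kcal/mol to -0.7 kcal/mol: a move of 0.6 kcal/mol. Among 628 counted pairs that 377 reactions of the class form, barriers move by 1.3 kcal/mol in the median, gaps by 0.3 kcal/mol, each taken without its sign; in eight of ten pairs the gap moves by 0.6 kcal/mol at most; 302 of the pairs have a gap that is called at M06-2X/def2-TZVP: at ωB97M-V/def2-TZVP the order is kept in 245 of these, turned round in none and too close to call in 57; this pair is one of those counted. Should a further pair of this class come up, what the gap is at M06-2X/def2-TZVP serves as the estimate at ωB97M-V/def2-TZVP, and 0.6 kcal/mol is what eight of ten keep within; the barriers themselves move at least twice as far: 1.3 kcal/mol in the median against 0.3 kcal/mol; how true either level is lies outside these numbers. With 0.6 kcal/mol, the move of this pair's gap lies within the 0.6 kcal/mol that eight of ten keep; the propyl member has the lower barrier at M06-2X/def2-TZVP; at ωB97M-V/def2-TZVP the two are too close to call.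

How often such an estimate holds was counted on some computed cases of the class; for further cases it may hold less often.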